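Notes to self on the diazo ketone plus vinyl sulfide step. On seeing the structures, the forecaster thought of a ring closure in one kinetic event, in which the two new bonds should form to unequal extents. Before going through that reasoning, the names need fixing: partner A is `CC(=O)[CH:5]=[N+:2]=[N-:8]`, which bears N2, C5 and N8, and partner B is `C/[CH:1]=[CH:7]/SC`, which bears C1 and C7. The whole step with its labels is `CC(=O)[CH:5]=[N+:2]=[N-:8].CS/[CH:7]=[CH:1]/C>>CS[C@@H:7]1[N:8]=[N:2][C@@H:5](C(C)=O)[C@H:1]1C`. Reading the drawing only: C5-C1 forms and N8-C7 forms, so a five-membered ring with two nitrogen atoms in it closes. C5 carries the acetyl group, C7 carries the methylthio group, and C1 carries a methyl group.

Now the forecast. The forecaster reasoned that the methylthio group on C7 would push the filled frontier orbital of partner B toward C1. It reasoned that the acetyl group on C5 would pull the empty orbital of partner A down in energy and gather it on C5 rather than on N8; that last part is probably mistaken, as in a diazo ketone this orbital is usually larger on the terminal nitrogen than on the diazo carbon. On the forecaster's premise, the strongest orbital contact was expected between C1 and C5, so that C5-C1 should be the shorter of the two forming contacts at the saddle point. The forecaster thought that sulfur could take up positive character growing on C7, and that N8-C7 would for this reason be allowed to stay clearly longer. On the energy side, the forecaster judged the pairing of the two partners to be a favourable one, and it reasoned that the climb from the separated molecules should then be an easy one for this kind of addition. As for the look of the saddle point, the forecaster argued that both contacts would still be long against their final lengths and that the diazo unit would be only partly bent. It thought that one bond would nevertheless have come a good way, so the guess for the position was central.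

Next, what the calculation has, item by item. I start with geometry, where the reacting atoms form a ring of five atoms, with the acetyl carbonyl group s-trans to the reacting C5-N2 double bond. The optimised saddle point has C5-C1 at 2.19 Å at the transition state. On that carbon-carbon distance, the forecast of 2.20 Å for C5-C1 was 0.01 Å too long, which counts as a hit. The other contact comes out as N8-C7 at 2.24 Å. The forecast of 2.60 Å for N8-C7 was 0.36 Å too long. For reference, the finished ring has C5-C1 at 1.54 Å at the product end of the path and N8-C7 at 1.49 Å.

A note on the orbitals that the argument leaned on, in computed form: the gap from the HOMO of partner A to the LUMO of partner B at B3LYP-D3(BJ)/def2-SVP, 7.0 eV, is larger than the gap from the HOMO of partner B to the LUMO of partner A at B3LYP-D3(BJ)/def2-SVP, 3.5 eV.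

Before any energy, the convention for these notes: unless something else is named, an energy here is an electronic energy at ωB97M-V/def2-TZVP on geometries from B3LYP-D3(BJ)/def2-SVP in the gas phase, and a barrier is counted from the separated molecules. For the climb, the calculation finds a barrier of 19.9 kcal/mol in electronic energy above the separated molecules at ωB97M-V/def2-TZVP//B3LYP-D3(BJ)/def2-SVP in the gas phase. Checked against this value, the blind forecast of 15.0 kcal/mol for the barrier in electronic energy above the separated molecules at ωB97M-V/def2-TZVP//B3LYP-D3(BJ)/def2-SVP in the gas phase was 4.9 kcal/mol too low. On the far side of the saddle point I note a reaction energy in electronic energy between the separate, relaxed molecules of the two sides at ωB97M-V/def2-TZVP//B3LYP-D3(BJ)/def2-SVP in the gas phase that comes to -31.0 kcal/mol. As to the course of the path, the path has a single stage.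

The remaining question is how far the bonds have come at the saddle point. The definitions come ahead of the numbers: the charges are IAO charges and the bond orders are of Wiberg's kind, in the IAO basis, at B3LYP-D3(BJ)/def2-SVP. For the two forming bonds, the bond order of C5-C1 at the transition state, 0.38, and that of N8-C7, 0.33, are about the same. Among the bonds that give up order, the analysis shows C5-N2 with a bond order of 1.21 at the transition state, C1-C7 with a bond order of 1.48 and N2-N8 with a bond order of 2.25. In terms of progress, C5-C1 has made 39% of its change in bond order, and N8-C7 has made 34% of its change in bond order. Averaged, the two forming bonds have made 37% of their change in bond order on average. Concerning where the saddle point sits along the path, the blind forecast that the transition state would be central does not hold: this is an early transition state.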